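Picture what the forecaster had to work with, and you will see how little it was. It had the two drawn structures, the reactant `C[C:6](=O)[CH2:3]N/[CH:4]=[CH:8]\O` and the product `C[C:6](=O)[CH:8](O)[CH:4]1N[CH2:3]1`, the list of bonds that change, and the method to be used. It had no geometry of the saddle point and no energy at all.

What do the drawings say by themselves? In the reactant the carbonyl carbon C6 is bonded to the methylene carbon C3, and C3 is bonded to the nitrogen, which carries the double bond between C4 and C8. In the product C3-C6 is lost. C3-C4 is a new bond, so a three-membered ring of C3, C4 and the nitrogen closes. C6-C8 is a new bond too, and C8 bears the hydroxyl group in both drawings. The reacting atoms C3, C6, C8 and C4 make up a ring of four.

How did the forecaster get from there to its guesses? The forecaster reasoned that a whole carbon-carbon single bond had to be given up while two others were made. It reasoned that building the small ring and giving up the conjugation of the reactant should be expensive in energy. The product was expected to lie above the reactant. The forecaster concluded that the transition state should therefore look like the product. It pictured C3-C4 as already rather short there, and it pictured C3-C6 as stretched but not yet long.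

Now the picture at the saddle point. The calculation gives C3-C4 at 1.87 Å and C6-C8 at 1.83 Å and C3-C6 at 2.02 Å at the transition state. You need one convention before going on: by bond order is meant the Wiberg bond order in the IAO basis, by charge the IAO charge, at B3LYP-D3(BJ)/def2-SVP on the data set's geometries. How far has each bond come? For the ring bond, C3-C4 has made 32% of its change in bond order at the transition state. For the other two, C6-C8 has made 58% of its change in bond order, and C3-C6 has made 52% of its change in bond order. Setting the two new bonds side by side, C6-C8 is further along than C3-C4 at the transition state. Over the whole set, on average the three forming and breaking bonds stand at 47% of their change in bond order at the transition state. The calculation also gives a bond order of 1.17 for C8-C4, along with a synchronicity of 0.84 at the transition state.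

And how high does all this stand? A word on conventions: the level is B3LYP-D3/TZVP in the gas phase and the energies are given in electronic energy, unless something else is named; a barrier is counted from the reactant as the data set optimised it on its own. Bond orders and charges are ours, at B3LYP-D3(BJ)/def2-SVP on the geometries of the RGD1 data set; the energies are that set's own, at B3LYP-D3/TZVP; the set assigned the saddle point to this reaction with a trained classifier, and it reports no path followed from it at a DFT level. For the forward direction the calculation gives a barrier in electronic energy at B3LYP-D3/TZVP in the gas phase (above the reactant as the data set optimised it on its own) that comes to 83.0 kcal/mol. Between the two sides it gives an 11.3 kcal/mol reaction energy in electronic energy at B3LYP-D3/TZVP in the gas phase (between the molecules of the two sides, each as the data set optimised it on its own). For the way back it gives a reverse barrier of 71.7 kcal/mol in electronic energy at B3LYP-D3/TZVP in the gas phase (above the product as the data set optimised it on its own).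

Go through the verdicts one at a time with me. On the ring bond: the blind forecast of 2.05 Å for C3-C4 at the transition state is 0.18 Å longer than the calculated value. On the bond to the carbonyl carbon: the forecast of 2.15 Å for C3-C6 is 0.13 Å longer than the calculated value and counts as a hit. On the look of the saddle point: the blind forecast that the transition state would be late does not hold: the saddle point is central. On the height: the blind forecast of 60.0 kcal/mol for the barrier in electronic energy at B3LYP-D3/TZVP in the gas phase (above the reactant as the data set optimised it on its own) lies 23.0 kcal/mol under the calculated value.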